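Which bonds have to be made and broken in `C/[N+:8]([CH2-:3])=[CH:6]/C#N.CO/[CH:7]=[CH:2]/C>>CO[C@@H:7]1[C@H:6](C#N)[N:8](C)[CH2:3][C@H:2]1C`, what stands at the reacting atoms, and how high is the barrier of the step? The step drawn here, read from left to right, is a 1,3-dipolar cycloaddition of an azomethine ylide to an alkene. C6-C7 and C3-C2 have to be made, and no bond has to be broken. C7-C2 and C6-N8 each drop to a single bond. The ylide `[CH2-:3]/[N+:8](C)=[CH:6]\C#N` has its reacting ends at C3 and C6, on either side of N8. C3 is a methylene end with the formal negative charge, N8 carries the formal positive charge and a methyl group, and C6 carries one hydrogen and the cyano group. The alkene `C/[CH:2]=[CH:7]/OC` has the methoxy group and one hydrogen on C7, and the methyl group and one hydrogen on C2, with methoxy and methyl trans across the double bond as drawn. The product `CO[C@H:7]1[C@H:2](C)[CH2:3][N:8](C)[C@H:6]1C#N` is a pyrrolidine: its five-membered ring runs N8, C3, C2, C7, C6, and N8 is neutral there. C7, C6 and C2 are stereocentres in the drawing. The transition state has the endo shape, with the methyl group on C2 as the reference group. A solvent model enters by single points alone, on the geometries optimised in the gas phase; barriers are told in electronic energy, at B3LYP-D3(BJ)/def2-SVP; the zero of every barrier is the separated molecules. This step has a barrier of 2.0 kcal/mol in the gas phase and one of 4.2 kcal/mol in a conductor-like polarizable continuum model of acetonitrile, a shift of +2.2 kcal/mol with the change of medium. Across the 112 steps counted in this class, the barrier shifts by a median of +2.4 kcal/mol, in eight of ten steps by +1.7 kcal/mol to +3.5 kcal/mol; this step belongs to those counted and lies within that span. If a further step of this class is in question, the barrier in the gas phase plus 2.4 kcal/mol serves as the estimate of the one in the conductor-like model of acetonitrile, in most cases within 1.1 kcal/mol, the span's greatest distance from the median; no error of a continuum model is in that margin, only the spread of the shift. Worked through for this step, 2.0 kcal/mol plus 2.4 kcal/mol equals 4.4 kcal/mol; computed in the conductor-like model of acetonitrile, the barrier is 4.2 kcal/mol, so that 0.2 kcal/mol lies between the two, inside the margin; the barrier in the gas phase, left as it is, lies 2.2 kcal/mol from the value computed in the conductor-like model of acetonitrile.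

How often such an estimate holds was counted on some computed cases of the class; for further cases it may hold less often.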